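`C/[N:4]=[N+:1](\C)[N-:6]c1ccccc1.Cl[C:3]#[CH:5]>>C[N:4]1[N:1](C)[N:6](c2ccccc2)[CH:5]=[C:3]1Cl`

`C/[N:4]=[N+:1](\C)[N-:6]c1c(F)c(F)c(F)c(F)c1F.Cl[C:3]#[CH:5]>>C[N:4]1[N:1](C)[N:6](c2c(F)c(F)c(F)c(F)c2F)[CH:5]=[C:3]1Cl`

The two reactions drawn here belong to one class: read from left to right, each is a 1,3-dipolar cycloaddition of an azimine to an alkyne.

The single change between the two structures is the group on N6: the phenyl member carries an unsubstituted phenyl ring there, and the pentafluorophenyl member carries a six-membered carbon ring with fluorine on each of the five carbons that are not attached to N6. The remainder of the drawing is common to both. Each azimine is a chain of three nitrogen atoms. N1 stands in the middle, bears a methyl group and has the formal positive charge. N4, at one end, bears a methyl group and is drawn with a double bond to N1. N6, at the other end, has the formal negative charge and is joined to N1 by a single bond. The alkyne partner is terminal, with chlorine on C3 and hydrogen on C5. Two bonds form, N4-C3 and N6-C5, and no bond breaks as drawn. The N4-N1 double bond drops to a single bond, and the C3-C5 triple bond becomes a double bond. The changed group therefore sits directly on an atom that gains a bond. Each product is a neutral ring of five atoms, running N4, N1, N6, C5, C3, with methyl groups on N4 and N1, the phenyl or pentafluorophenyl group on N6, hydrogen on C5 and chlorine on C3.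

Gaps of 1.0 kcal/mol or less are left uncalled; no structure is optimised anew for the other kind of energy: geometries and harmonic frequencies are those of B3LYP-D3(BJ)/def2-SVP; all barriers here come from one level, B3LYP-D3(BJ)/def2-SVP, in the gas phase; both members' barriers are counted from the separated molecules; a zero-point-corrected energy holds the electronic energy and the zero-point energy of the harmonic vibrations. The phenyl member's barrier stands at 11.4 kcal/mol and the pentafluorophenyl member's at 9.4 kcal/mol in electronic energy; the gap is 2.0 kcal/mol, and the lower barrier is the pentafluorophenyl member's. In the zero-point-corrected energy, the phenyl member has a barrier of 12.0 kcal/mol and the pentafluorophenyl member one of 10.2 kcal/mol; the gap is 1.8 kcal/mol, and the lower barrier is the pentafluorophenyl member's. Going from electronic energy to the zero-point-corrected energy, the barrier of the phenyl member moves by +0.6 kcal/mol, that of the pentafluorophenyl member by +0.8 kcal/mol; the gap between the two, counted as the pentafluorophenyl member's barrier less the phenyl member's, changes from -2.0 kcal/mol to -1.8 kcal/mol, by 0.2 kcal/mol. Across 532 counted pairs of 359 reactions in this class, barriers move by 0.9 kcal/mol in the median, gaps by 0.2 kcal/mol, each taken without its sign; in eight of ten pairs the gap moves by 0.3 kcal/mol at most; counted over the 355 pairs whose gap is called in electronic energy: the same order in the zero-point-corrected energy in 342, the other order in none, too close to call in 13; this pair is among those counted. Should a further pair of this class come up, the gap in the zero-point-corrected energy is estimated as the gap in electronic energy, plus or minus 0.3 kcal/mol in eight cases of ten; a barrier by itself moves by 0.9 kcal/mol in the median, at least twice as far as a gap (0.2 kcal/mol); none of these numbers says how accurate the harmonic treatment is. This pair's gap moves by 0.2 kcal/mol, within the allowance of 0.3 kcal/mol; the order of the two holds, with the pentafluorophenyl member the lower in electronic energy as in the zero-point-corrected energy.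

How often such an estimate holds was counted on some computed cases of the class; for further cases it may hold less often.

Outside that comparison, on the same geometries, the more reliable ωB97M-V/def2-TZVP gives electronic barriers of 15.2 kcal/mol for the phenyl member and 16.0 kcal/mol for the pentafluorophenyl member. By those values the two barriers are too close to rank. With zero-point energy, by the same corrections as above, they become 15.8 kcal/mol for the phenyl member and 16.8 kcal/mol for the pentafluorophenyl member, so there the two barriers are too close to rank.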